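`Fc1ccc([C@@H:3]2[CH2:2][CH:4]=[N:6]2)cc1>>Fc1ccc(/[CH:3]=[N:6]/[CH:4]=[CH2:2])cc1`

`COC[C@@H:3]1[CH2:2][CH:4]=[N:6]1>>COC/[CH:3]=[N:6]/[CH:4]=[CH2:2]`

The two reactions drawn here belong to one class: read from left to right, each is a four-electron ring opening of a 1-azetine.

One thing differs between the two drawings: the group on C3. The 4-fluorophenyl member carries there a benzene ring with a fluorine opposite the point of attachment; the methoxymethyl member carries a methylene carbon joined to C3 and, through an oxygen, to a methyl group. Each starting molecule is a four-membered ring of three carbon atoms and one nitrogen atom. Going round the ring, C3 bears the group and one hydrogen, C2 is a methylene, C4 bears one hydrogen and is double-bonded to N6, and N6 is singly bonded back to C3. Both members open in the same way. C2-C3 breaks. C2-C4 rises to a double bond. N6-C3 rises to a double bond. C4-N6 drops to a single bond. The changed group sits directly on a reacting atom: C3, one end of the broken C2-C3 bond. Each product is an open chain with the atoms in the sequence C2, C4, N6, C3: a terminal methylene double-bonded to C4, C4 singly bonded to N6, N6 double-bonded to C3, and C3 bearing one hydrogen and the group it started with.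

A barrier means, for both members, the height above the reactant at its lowest located minimum; all barriers here are electronic energies in the gas phase; gaps of 1.0 kcal/mol or less are left uncalled; both levels use one set of geometries, optimised at B3LYP-D3(BJ)/def2-SVP.

At B3LYP-D3(BJ)/def2-SVP one finds a barrier of 25.5 kcal/mol for the 4-fluorophenyl member and of 33.0 kcal/mol for the methoxymethyl member: the two lie 7.5 kcal/mol apart, and the 4-fluorophenyl member has the lower barrier.

At B3LYP-D3(BJ)/def2-TZVP, the 4-fluorophenyl member has a barrier of 24.0 kcal/mol and the methoxymethyl member one of 30.8 kcal/mol: the 4-fluorophenyl member has the lower barrier, by 6.8 kcal/mol.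

Set against B3LYP-D3(BJ)/def2-SVP, B3LYP-D3(BJ)/def2-TZVP moves the 4-fluorophenyl member's barrier by -1.5 kcal/mol and the methoxymethyl member's by -2.2 kcal/mol: the gap (the methoxymethyl member's barrier less the 4-fluorophenyl member's) goes from +7.5 kcal/mol to +6.8 kcal/mol and so moves by 0.7 kcal/mol.

Across 399 counted pairs of 336 reactions in this class, a gap moves by 0.3 kcal/mol in the median where a barrier moves by 1.3 kcal/mol (sizes alone), and by 1.0 kcal/mol or less in eight pairs of ten; where the gap is called at B3LYP-D3(BJ)/def2-SVP, in 266 pairs, the order holds at B3LYP-D3(BJ)/def2-TZVP in 243, turns in none and is too close to call in 23; the count takes in this pair too.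

Where a further pair of the class comes in, what the gap is at B3LYP-D3(BJ)/def2-SVP serves as the estimate at B3LYP-D3(BJ)/def2-TZVP, and eight of ten stay within 1.0 kcal/mol of that; a barrier by itself moves by 1.3 kcal/mol in the median, at least twice as far as a gap (0.3 kcal/mol); these numbers are on the change of level alone, not on how true either level is.

For this pair the gap's move is 0.7 kcal/mol: within the 1.0 kcal/mol that covers eight cases of ten; the order of the two holds, with the 4-fluorophenyl member the lower at B3LYP-D3(BJ)/def2-SVP as at B3LYP-D3(BJ)/def2-TZVP.

How often such an estimate holds was counted on some computed cases of the class; for further cases it may hold less often.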